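Which bonds change, and what does each reacting atom bear, in the step `Br[C:8]([CH:7]=[CH2:5])=[CH2:4].O=C1C=C(Cl)C(=O)[CH:2]=[CH:6]1>>O=C1C=C(Cl)C(=O)[C@@H:2]2[CH2:4][C:8](Br)=[CH:7][CH2:5][C@H:6]12`? The molecule `[CH2:5]=[CH:7][C:8](=[CH2:4])Br` is a chain of four carbons, C4, C8, C7 and C5, with double bonds C8-C4 and C5-C7 joined through C7-C8. Bromine sits on C8, an inner carbon of that chain; C7, the other inner carbon, bears one hydrogen, and the ends C4 and C5 are methylene groups. The partner `O=C1[CH:6]=[CH:2]C(=O)C(Cl)=C1` is a para-benzoquinone: a six-membered ring with two carbonyl groups opposite each other and one chlorine. Its double bond C6-C2 carries one hydrogen on each carbon, and each of those carbons has a carbonyl carbon as a ring neighbour. The chlorine stands on the other ring double bond, on the carbon bonded to the carbonyl carbon next to C2. As drawn, from left to right, this step is a Diels-Alder reaction.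

The ends of the diene meet the ring double bond: C5-C6 forms and C4-C2 forms, two new carbon-carbon single bonds in the same step. C6-C2 drops to a single bond. C8-C4 and C5-C7 each drop to a single bond, and C7-C8 rises to a double bond. The pairing is the one drawn: C4, the end beside the bromine-bearing carbon, bonds to C2, the ring carbon on the side of the chlorine. The transition state is endo, and at it the reacting atoms form a ring of six atoms. The product holds a new six-membered carbocycle that shares the C6-C2 bond with the quinone ring. In that new ring C4 and C5 are methylene groups, C8 bears the bromine on the new double bond to C7, and C2 and C6 each bear one hydrogen as new stereocentres. The chlorine and both carbonyl groups stand where `O=C1C=CC(=O)C(Cl)=C1` has them.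

Both barriers are electronic energies in the gas phase, counted from the separated molecules, on geometries from B3LYP-D3(BJ)/def2-SVP. From B3LYP-D3(BJ)/def2-SVP to ωB97M-V/def2-TZVP this step's barrier goes from 5.8 kcal/mol to 13.1 kcal/mol: by +7.3 kcal/mol. For that change the class's median is +6.7 kcal/mol over 3,831 steps computed alike; eight of ten lie between +4.2 kcal/mol and +8.0 kcal/mol; this step lies inside that span. Add the class's median to a barrier at B3LYP-D3(BJ)/def2-SVP: in eight of ten or more of these steps the sum lay within 2.5 kcal/mol of the barrier at ωB97M-V/def2-TZVP; on a next step of the class allow for as much. On this step itself 5.8 kcal/mol with the median added gives 12.5 kcal/mol, 0.6 kcal/mol from the 13.1 kcal/mol at ωB97M-V/def2-TZVP: within that allowance.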